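The bonds to make and break can be read from the labels in `CO[B:7](OC)[CH2:9]/[CH:6]=[CH:2]/c1ccoc1>>CO[B:7](OC)[C@H:2](c1ccoc1)[CH:6]=[CH2:9]`: B7-C2 has to form and B7-C9 has to break. As drawn, from left to right, this step is a 1,3-borotropic shift of an allylboron compound.

Start with the reactant, `CO[B:7]([CH2:9]/[CH:6]=[CH:2]/c1ccoc1)OC`. B7 is a boron atom with three bonds: two go to methoxy groups, and the third goes to C9, a methylene carbon with two hydrogens. C9 is joined by a single bond to C6, and C6 carries one hydrogen and a double bond to C2. That double bond is drawn trans, with C9 on one side and the furan ring on the other. C2 carries one hydrogen and the furan ring, a five-membered ring with one oxygen, attached through a ring carbon that has no bond to that oxygen. The three chain carbons are C9, C6 and C2, with boron at one end and the ring at the other.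

Boron has to change carbons across this chain, from C9 to C2. In the same step, C9-C6 rises to a double bond and C6-C2 drops to a single bond. The methoxy groups stay on B7, the furan ring stays as drawn, and each hydrogen stays on its carbon.

The product, `[CH2:9]=[CH:6][C@H:2]([B:7](OC)OC)c1ccoc1`, has a new terminal vinyl group made up of C6 and C9. C2 now bears boron, the furan ring, that vinyl group and one hydrogen, four different groups, and it is a stereocentre, drawn as one mirror form.

Both barriers are electronic energies in the gas phase, counted from the reactant at its lowest located minimum, on geometries from B3LYP-D3(BJ)/def2-SVP. From B3LYP-D3(BJ)/def2-SVP to B3LYP-D3(BJ)/def2-TZVP this step's barrier goes from 43.7 kcal/mol to 46.1 kcal/mol: by +2.4 kcal/mol. Over 87 steps of the class, computed alike, that change has a median of +2.2 kcal/mol; its middle eight tenths run from +1.6 kcal/mol to +2.8 kcal/mol: this step lies inside that span. A next step of this class computed alike: its barrier at B3LYP-D3(BJ)/def2-SVP plus the class's median, give or take 0.6 kcal/mol, is what to expect at B3LYP-D3(BJ)/def2-TZVP: it held in eight of ten or more of these steps. This step's own sum, 45.9 kcal/mol, misses its barrier at B3LYP-D3(BJ)/def2-TZVP by 0.2 kcal/mol: within the allowance; with nothing added the two barriers lie 2.4 kcal/mol apart; this step is one of the 87 steps counted.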